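The bonds to be made and those that change their order carry their atom labels in the reaction as drawn: `C=C[N:8]=[N+:6]=[N-:2].COC(=O)[C:7]#[C:5]C(F)(F)F>>C=C[n:8]1[n:6][n:2][c:5](C(F)(F)F)[c:7]1C(=O)OC`. The step drawn here, read from left to right, is a 1,3-dipolar cycloaddition of an azide to an alkyne.

Two bonds form, N8-C7 and N2-C5, and each joins an atom of one molecule to an atom of the other. N6-N2 is drawn as a double bond in the azide and C7-C5 as a triple bond in the alkyne; neither is broken, and each stands in the product as a bond of the new ring.

The azide, `C=C[N:8]=[N+:6]=[N-:2]`, is vinyl azide: a chain of three nitrogen atoms, N8, N6 and N2, with a vinyl group on N8. As drawn, N6 carries a formal positive charge and the end atom N2 a formal negative charge. The two carbon atoms of the vinyl group carry no labels, and their double bond is drawn the same way on both sides of the reaction.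

The alkyne, `COC(=O)[C:7]#[C:5]C(F)(F)F`, has no hydrogen on either carbon of its triple bond. C7 bears a methyl ester group, attached through the carbonyl carbon, and C5 bears a trifluoromethyl group. The two ends of the alkyne thus carry different groups, and the step as drawn joins the vinyl-bearing N8 to the ester-bearing C7 and the end atom N2 to the trifluoromethyl-bearing C5.

The product, `C=C[n:8]1[n:6][n:2][c:5](C(F)(F)F)[c:7]1C(=O)OC`, is a triazole, and the formal charges of the azide are gone from its drawing. Its new feature is a five-membered ring of N8, N6, N2, C5 and C7, in which N8 bears the vinyl group, C7 the ester group and C5 the trifluoromethyl group.

B3LYP-D3(BJ)/def2-SVP for energies, geometries and harmonic frequencies alike, ideal gases at 298.15 K and 1 atm each; in this class two molecules meet at the saddle point, and barriers count from the separated molecules. The Gibbs free energy of activation is the electronic barrier plus the changes in zero-point energy and thermal enthalpy, plus the entropy term, which is minus the temperature times the change in entropy. In electronic energy 9.3 kcal/mol, in free energy 23.0 kcal/mol: this reaction's correction comes to +13.7 kcal/mol. The entropy term alone comes to +13.4 kcal/mol: at the saddle point two molecules move as one unit, and free motion has turned into vibration. 132 reactions counted for the class: a median correction of +12.4 kcal/mol, four in five between +11.5 kcal/mol and +14.1 kcal/mol; here it lies inside that range. For a further reaction of the class: its electronic barrier plus 12.4 kcal/mol, margin 1.7 kcal/mol: enough in at least four of five counted reactions. 9.3 kcal/mol plus 12.4 kcal/mol makes 21.7 kcal/mol; computed: 23.0 kcal/mol; the gap, 1.3 kcal/mol, lies inside the margin.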